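In `[O-:1][N+:7]#[C:4]c1cccs1` a thiophene ring is attached to C4, the carbon at one end of the chain C4, N7, O1. In `[CH2:2]=[CH:6][N+](=O)[O-]` a nitro group stands on C6, and C2 is a methylene end. The reaction as drawn is `c1csc([C:4]#[N+:7][O-:1])c1.O=[N+]([O-])[CH:6]=[CH2:2]>>O=[N+]([O-])[C@H:6]1[C:4](c2cccs2)=[N:7][O:1][CH2:2]1`.

As drawn, from left to right, this step is a 1,3-dipolar cycloaddition of a nitrile oxide to an alkene.

Two bonds form, C4-C6 and O1-C2, while C6-C2 drops to a single bond and C4-N7 drops from a triple to a double bond. The product has a five-membered ring, with the nitro group on C6 and the thiophene ring on C4. How high is the barrier of this step? And what does that phrase name once the kind of energy, the level and the medium are open to choice?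

Unless something else is named, an energy here is an electronic energy at ωB97M-V/def2-TZVP on geometries from B3LYP-D3(BJ)/def2-SVP in the gas phase and a barrier is counted from the separated molecules. For this step the calculation finds a barrier that comes to 8.4 kcal/mol above the separated molecules, in electronic energy at ωB97M-V/def2-TZVP//B3LYP-D3(BJ)/def2-SVP in the gas phase.

Now take the kinds of energy in turn. The zero-point term brings a barrier that comes to 9.5 kcal/mol above the separated molecules, in electronic energy with zero-point energy at ωB97M-V/def2-TZVP//B3LYP-D3(BJ)/def2-SVP in the gas phase. Enthalpy comes next, with a barrier that comes to 8.9 kcal/mol above the separated molecules, in enthalpy at ωB97M-V/def2-TZVP//B3LYP-D3(BJ)/def2-SVP in the gas phase. Free energy then gives a barrier that comes to 22.3 kcal/mol above the separated molecules, in free energy (harmonic, 1 atm) at ωB97M-V/def2-TZVP//B3LYP-D3(BJ)/def2-SVP in the gas phase. The treatment of the low modes gives a barrier that comes to 23.1 kcal/mol above the separated molecules, in free energy (low modes after Grimme, 1 atm) at ωB97M-V/def2-TZVP//B3LYP-D3(BJ)/def2-SVP in the gas phase.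

The standard state of a free energy for dissolved molecules is the reference concentration at which each species is counted, a fixed molarity in place of a fixed gas pressure. With that choice, the harmonic treatment gives a barrier that comes to 20.4 kcal/mol above the separated molecules, in free energy (harmonic, 1 M) at ωB97M-V/def2-TZVP//B3LYP-D3(BJ)/def2-SVP in the gas phase. The low-mode treatment gives a barrier that comes to 21.2 kcal/mol above the separated molecules, in free energy (low modes after Grimme, 1 M) at ωB97M-V/def2-TZVP//B3LYP-D3(BJ)/def2-SVP in the gas phase.

What happens when the structures stay and the level changes? Across the set, level after level on the same structures (the saddle point and the minima on both sides, from B3LYP-D3(BJ)/def2-SVP), the barrier in electronic energy above the separated molecules in the gas phase reads 4.4 kcal/mol at B3LYP-D3(BJ)/def2-SVP, 2.6 kcal/mol at B3LYP-D3(BJ)/6-31G(d), 7.6 kcal/mol at B3LYP-D3(BJ)/def2-TZVP, 8.4 kcal/mol at ωB97X-D/def2-SVP and 8.4 kcal/mol at ωB97M-V/def2-TZVP. Each of these can also be set against the level that produced the geometries. Taking them in turn, in electronic energy in the gas phase, the change from B3LYP-D3(BJ)/def2-SVP to B3LYP-D3(BJ)/6-31G(d)//B3LYP-D3(BJ)/def2-SVP lowers the barrier, counted from the separated molecules, by 1.8 kcal/mol. For the second, in electronic energy in the gas phase, the change from B3LYP-D3(BJ)/def2-SVP to B3LYP-D3(BJ)/def2-TZVP//B3LYP-D3(BJ)/def2-SVP raises the barrier, counted from the separated molecules, by 3.2 kcal/mol. For the third, in electronic energy in the gas phase, the change from B3LYP-D3(BJ)/def2-SVP to ωB97X-D/def2-SVP//B3LYP-D3(BJ)/def2-SVP raises the barrier, counted from the separated molecules, by 4.0 kcal/mol.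

Last comes the surrounding medium, with two continuum models for each of two solvents. For the first solvent, at B3LYP-D3(BJ)/def2-SVP, in electronic energy, a conductor-like polarizable continuum model of acetonitrile in place of the gas phase raises the barrier, counted from the separated molecules, by 2.0 kcal/mol, and at B3LYP-D3(BJ)/def2-SVP, in electronic energy, the SMD (solvation model based on density) continuum model of acetonitrile in place of the gas phase raises the barrier, counted from the separated molecules, by 1.8 kcal/mol. For the second, at B3LYP-D3(BJ)/def2-SVP, in electronic energy, a conductor-like polarizable continuum model of toluene in place of the gas phase raises the barrier, counted from the separated molecules, by 1.1 kcal/mol, and at B3LYP-D3(BJ)/def2-SVP, in electronic energy, the SMD (solvation model based on density) continuum model of toluene in place of the gas phase raises the barrier, counted from the separated molecules, by 1.8 kcal/mol.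

Where does the step lead? The path has a -33.4 kcal/mol reaction energy between the minima at the two ends of the path, in electronic energy at B3LYP-D3(BJ)/def2-SVP in the gas phase. The step shows a -42.0 kcal/mol reaction energy between the minima at the two ends of the path, in electronic energy at ωB97M-V/def2-TZVP//B3LYP-D3(BJ)/def2-SVP in the gas phase.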